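The new bond to be made in `C[CH2:6][C:4](=O)[NH:7]CO>>O=[C:4]=[N:7]CO.C[CH3:6]` is C6-H7. N7-H7 breaks, and C6-C4 breaks. Its class: steps of two public data sets, computed anew, in which bonds between the same elements form, break and change their order in the same pattern. The reactant `C[CH2:6][C:4](=O)[NH:7]CO` is a secondary amide of propanoic acid, neutral and open-chain, with no formal charge on any atom and no ring as drawn. The carbonyl carbon C4 is bonded to three partners: the carbonyl oxygen, the nitrogen N7 and the methylene carbon C6 of an ethyl group. Besides C4, C6 carries a methyl group and two hydrogens that stay in place. N7 has three substituents: C4, the migrating hydrogen H7 and a hydroxymethyl group. The carbon of that group is bonded directly to N7, and its hydroxyl group lies one atom further out. The hydroxymethyl group, the methyl group and the carbonyl oxygen stand outside the list of changing bonds and stay as drawn. One molecule gives two: H7 passes from N7 to C6 in the same step in which C6-C4 breaks, and the ethyl group leaves C4 with H7 attached. At the saddle point the reacting atoms C6, C4, N7 and H7 form a ring of four atoms. In the isocyanate `O=[C:4]=[N:7]CO`, N7-C4 rises to a double bond; C4 now bears two double bonds, one to oxygen and one to N7, and N7 bears the hydroxymethyl group and no hydrogen. In ethane, `C[CH3:6]`, the new bond is C6-H7, and C6 now bears three hydrogens and the methyl group. Counted from the minimum at the reactant end of the path: electronic energies, gas phase, geometries from B3LYP-D3(BJ)/def2-SVP throughout. 88.8 kcal/mol at M06-2X/def2-TZVP, 89.0 kcal/mol at ωB97M-V/def2-TZVP: this step's barrier moves by +0.2 kcal/mol between the two. For that change the class's median is -0.5 kcal/mol over 175 steps computed alike; eight of ten lie between -2.0 kcal/mol and +0.7 kcal/mol; this step lies inside that span. A small median move, -0.5 kcal/mol: what counts on a next step of this class computed alike is the allowance, 1.5 kcal/mol around the barrier at M06-2X/def2-TZVP with the median added: it held in eight of ten or more of these steps. This step's own sum, 88.3 kcal/mol, misses its barrier at ωB97M-V/def2-TZVP by 0.7 kcal/mol: within the allowance; with nothing added the two barriers lie 0.2 kcal/mol apart; this step is one of the 175 steps counted.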